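Let us put the step on the board: `CCC(=O)[C:3](=[CH2:4])[CH2:2][O:6][C:1]#[N:7]>>CCC(=O)[C:3]([CH2:4][N:7]=[C:1]=[O:6])=[CH2:2]`. On seeing these two structures, the forecaster thought that the product should be much more stable than the reactant, with an isocyanate and its two cumulated double bonds set against a cyanate ester.

Before we follow that thought, let us read the drawing together. On the left, O6 stands between the methylene carbon C2 and the cyano carbon C1, and C1 carries a triple bond to N7. C2 is joined to C3, and C3 carries the propanoyl group and a double bond to the terminal carbon C4. On the right, N7 is bonded to C4, C1 stands between N7 and O6 with a double bond to each, and C2 has become the terminal methylene on C3. So N7-C4 forms and O6-C2 breaks. C2-C3 rises to a double bond and C3-C4 drops to a single bond. The atoms C2, C3, C4, N7, C1 and O6 make up a ring of six atoms at the transition state.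

As drawn, from left to right, this step is a [3,3]-sigmatropic rearrangement of an allylic cyanate or thiocyanate to an isocyanate or isothiocyanate.

Now back to the forecaster's line of thought. The forecaster reasoned that a step this clearly downhill should have an early transition state, one that comes before the midpoint. It expected the forming nitrogen-carbon bond to be still longer than the breaking carbon-oxygen bond at that point. For the barrier, the forecaster judged that the propanoyl group should stay conjugated with the alkene on both sides of the shift. It reasoned that this group should slightly slow the attack of the nitrogen on C4. It also expected the heteroatoms in the ring to keep the climb in check, with a small extra cost from entropy in the cyclic transition state. The forecaster concluded with one figure for the barrier and one length for each of the two bonds.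

Let us go to the saddle point itself, which has a single imaginary frequency of 329i cm-1. Both bonds take part in that motion: N7-C4 makes up 46% of the stretching of the two forming and breaking bonds in the imaginary mode, and O6-C2 makes up 54% of the stretching of the two forming and breaking bonds in the imaginary mode.

Take the breaking bond. The calculation has O6-C2 at 1.47 Å at the reactant end of the path, and the optimised saddle point has O6-C2 at 1.98 Å at the transition state. The forecast of 1.95 Å for O6-C2 was 0.03 Å too short, which counts as a hit.

Now the forming bond, seen from the far side of the path. The product has N7-C4 at 1.45 Å at the product end of the path, and the saddle point has N7-C4 at 2.33 Å at the transition state. The forecast of 2.15 Å for N7-C4 was 0.18 Å too short.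

Lengths are one view of the ring, and the electrons give us another: the charges are IAO charges and the bond orders are of Wiberg's kind, in the IAO basis, at B3LYP-D3(BJ)/def2-SVP. The saddle point shows a bond order of 0.22 for N7-C4 at the transition state and a bond order of 0.39 for O6-C2. Around the ring we also find a bond order of 1.51 for C1-O6 and a bond order of 1.34 for C2-C3. Beside these stand a bond order of 2.37 for N7-C1 and a bond order of 1.52 for C3-C4.

Let us put those orders on a common scale. N7-C4 stands at 22% of its change in bond order, and O6-C2 stands at 55% of its change in bond order. The two forming and breaking bonds have made 38% of their change in bond order on average, and the calculation gives a synchronicity of 0.57 at the transition state. The blind forecast that the transition state would be early holds: the transition state is early. At the transition state, O6-C2 is further along than N7-C4, and along the path N7-C4 lags behind O6-C2. Along the path the bonds change in one stage.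

We can also look at the two heteroatoms at the ends of the cyanate group. The oxygen carries -0.28 e on O6 at the reactant end of the path and -0.36 e on O6 at the transition state. The nitrogen carries -0.32 e on N7 at the reactant end of the path and -0.39 e on N7 at the transition state.

That leaves the energies, so let us fix our terms: energies are given in free energy (harmonic, 1 atm) at PBE0-D3(BJ)/def2-TZVP//B3LYP-D3(BJ)/def2-SVP in the gas phase and a barrier is counted from the minimum at the reactant end of the path, unless something else is named. The step as a whole comes with a reaction energy that comes to -28.4 kcal/mol between the minima at the two ends of the path, in free energy (harmonic, 1 atm) at PBE0-D3(BJ)/def2-TZVP//B3LYP-D3(BJ)/def2-SVP in the gas phase.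

What does a continuum around the molecule do to the climb? At B3LYP-D3(BJ)/def2-SVP, in electronic energy, the SMD (solvation model based on density) continuum model of acetonitrile in place of the gas phase moves the barrier, counted from the reactant at its lowest located minimum, by 0.7 kcal/mol: the two values count as about the same. For the other medium on our list, at B3LYP-D3(BJ)/def2-SVP, in electronic energy, the SMD (solvation model based on density) continuum model of toluene in place of the gas phase moves the barrier, counted from the reactant at its lowest located minimum, by 0.6 kcal/mol: the two values count as about the same.

Finally, we come to the height of the saddle point across the methods. One set of structures, the saddle point and the minima on both sides as optimised at B3LYP-D3(BJ)/def2-SVP, gives a barrier in free energy (harmonic, 1 atm) above the minimum at the reactant end of the path in the gas phase of 15.1 kcal/mol at B3LYP-D3(BJ)/def2-SVP, 13.8 kcal/mol at B3LYP-D3(BJ)/6-31G(d), 18.6 kcal/mol at ωB97M-V/def2-TZVP, 21.0 kcal/mol at ωB97X-D/def2-SVP and 15.8 kcal/mol at PBE0-D3(BJ)/def2-TZVP. The blind forecast of 24.0 kcal/mol for the barrier in free energy (harmonic, 1 atm) above the minimum at the reactant end of the path at PBE0-D3(BJ)/def2-TZVP//B3LYP-D3(BJ)/def2-SVP in the gas phase was 8.2 kcal/mol too high.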